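Which bonds must the step `C1CC([NH2+:4][BH3-:9])C1.C[N:5]=[CH2:6]>>C1CC([NH:4][BH2:9])C1.C[NH:5][CH3:6]` make and break, and what barrier does the calculation give it?

The step drawn here, read from left to right, is a transfer of two hydrogens from an amine borane to an imine.

H4-N5 and H9-C6 have to be made, and H4-N4 and B9-H9 have to be broken. The amine borane carries a four-membered carbon ring on N4. N4 bears a formal positive charge and two hydrogens, H4 among them, and B9 bears a formal negative charge and three hydrogens, H9 among them. The imine has a methyl group on N5 and a methylene end at C6. H4 passes from N4 to N5, and H9 passes from B9 to C6. C6-N5 drops to a single bond, and C6 becomes a methyl group, which gives dimethylamine. In the other product, N4 carries one hydrogen and B9 two, and neither bears a formal charge.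

A barrier is counted from the separated molecules; the barriers told here are electronic energies, all at B3LYP-D3(BJ)/def2-SVP; a solvent model enters by single points alone, on the geometries optimised in the gas phase. This step's barrier is 5.1 kcal/mol in the gas phase and 9.6 kcal/mol in a conductor-like polarizable continuum model of toluene, and the shift is +4.5 kcal/mol. With 117 steps of this class counted, eight of ten shifts lie from +3.7 kcal/mol to +6.1 kcal/mol, around a median of +5.2 kcal/mol; this step is one of the counted; it lies within that span. With a further step of the class in view, to get the barrier in the conductor-like model of toluene, add 5.2 kcal/mol to the one in the gas phase; the margin on that is 1.5 kcal/mol, the span's greatest distance from the median; no error of a continuum model is in that margin, only the spread of the shift. This step's barrier by the rule is 5.1 kcal/mol plus 5.2 kcal/mol, which is 10.3 kcal/mol; the barrier computed in the conductor-like model of toluene is 9.6 kcal/mol, so that 0.7 kcal/mol lies between the two, inside the margin; the barrier in the gas phase, left as it is, lies 4.5 kcal/mol from the value computed in the conductor-like model of toluene. With the geometries unchanged, a better level, ωB97M-V/def2-TZVP, gives this step a gas-phase barrier of 13.7 kcal/mol.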